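A: The forecaster could see the structures, the bonds that change, the level and the medium, but it saw no number of the calculation.

B: What stands in front of it?

A: A six-membered lactone with a benzyl group on the carbon next to the ring oxygen. The step is `O=[C:3]1[CH2:9][CH:1]=[CH:8][C@@H:6](Cc2ccccc2)[O:4]1>>O=[C:3]=[O:4].c1ccc(C/[CH:6]=[CH:8]/[CH:1]=[CH2:9])cc1`. C9-C3 and C6-O4 break. C9-C1 and C8-C6 each rise to a double bond, O4-C3 rises to a double bond as well, and C1-C8 drops to a single bond. The fragments are carbon dioxide and a diene that keeps the benzyl group.

B: What did it make of that?

A: The forecaster reasoned that the step was the reverse of an addition of carbon dioxide onto a diene. It pictured a concerted six-electron fragmentation through a single cyclic transition state. It expected both bonds to be stretched at once, though to different degrees.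

B: Which bond did it send ahead?

A: The forecaster reasoned that C6-O4 was the weaker and more polar of the two. It thought that nothing would push to loosen C9-C3. It expected C6-O4 to be clearly longer than C9-C3 at the saddle point, with C9-C3 still quite stretched. The cyclic delocalization should need both bonds well on their way.

B: And where on the path did it put the saddle point?

A: The forecaster judged the transition state central, since both bonds should be largely broken and the diene largely formed there.

B: The height of the climb?

A: The forecaster argued that a strong carbon-oxygen bond and a carbon-carbon bond had to be broken substantially before the payoff of carbon dioxide and a conjugated diene arrived. It guessed the barrier from that cost.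

B: Now the calculation. Is there a proper saddle point?

A: The optimised structure has a single imaginary frequency of 457i cm-1.

B: Take C9-C3.

A: The path opens with C9-C3 at 1.52 Å at the reactant end of the path and arrives at C9-C3 at 1.76 Å at the transition state. The forecast of 2.05 Å for C9-C3 came out 0.29 Å too long.

B: And C6-O4?

A: Here the path opens with C6-O4 at 1.44 Å at the reactant end of the path and arrives at C6-O4 at 2.20 Å at the transition state. The forecast of 2.25 Å for C6-O4 came out 0.05 Å too long, which counts as a hit.

B: Lengths are one measure. What do the electrons say?

A: The bond orders are of Wiberg's kind, in the IAO basis and the charges are IAO charges, at B3LYP-D3(BJ)/def2-SVP. The saddle point has C9-C3 with a bond order of 0.63 at the transition state and C6-O4 with a bond order of 0.26. Three of the other bonds carry C9-C1 with a bond order of 1.28, C8-C6 with a bond order of 1.43 and O4-C3 with a bond order of 1.50. The drawn double bond shows C1-C8 with a bond order of 1.45.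

B: How far along is that, counted from reactant to product?

A: C9-C3 has made 35% of its change in bond order, and C6-O4 has made 72% of its change in bond order. On average the two breaking bonds stand at 53% of their change in bond order, with a synchronicity of 0.65 at the transition state. The blind forecast that the transition state would be central holds: the saddle point is central.

B: What does the motion across the saddle point look like?

A: C9-C3 makes up 65% of the stretching of the two breaking bonds in the imaginary mode, and C6-O4 makes up 35% of the stretching of the two breaking bonds in the imaginary mode.

B: And the charges on the atoms of the breaking bonds?

A: The calculation places a charge of -0.34 e on O4 at the reactant end of the path and a charge of -0.46 e on O4 at the transition state. Its partner in the ring bond shows a charge of 0.09 e on C6 at the reactant end of the path and a charge of 0.07 e on C6 at the transition state. At the carbonyl carbon there is a charge of 0.52 e on C3 at the reactant end of the path and a charge of 0.54 e on C3 at the transition state. The methylene end has a charge of -0.32 e on C9 at the reactant end of the path and a charge of -0.32 e on C9 at the transition state.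

B: That leaves the energies. How high is the climb?

A: The level is ωB97M-V/def2-TZVP//B3LYP-D3(BJ)/def2-SVP in the gas phase and the energies are given in electronic energy, unless something else is named; a barrier is counted from the reactant at its lowest located minimum. Between the two sides the calculation has a reaction energy of 5.7 kcal/mol in electronic energy between the separate, relaxed molecules of the two sides at ωB97M-V/def2-TZVP//B3LYP-D3(BJ)/def2-SVP in the gas phase. The climb comes out as a barrier in electronic energy above the reactant at its lowest located minimum at ωB97M-V/def2-TZVP//B3LYP-D3(BJ)/def2-SVP in the gas phase that comes to 45.0 kcal/mol. The blind forecast of 40.0 kcal/mol for the barrier in electronic energy above the reactant at its lowest located minimum at ωB97M-V/def2-TZVP//B3LYP-D3(BJ)/def2-SVP in the gas phase came out 5.0 kcal/mol too low.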